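`NC(O)[C:5]1([NH2:2])[O:8][CH:6]1N`

What do the drawings alone say? Both reactants are three-membered rings of C5, C6 and O8. C5 bears the amino nitrogen N2 and the one group that differs; C6 bears a second amino group. In the saturated case the step is `NC(O)[C:5]1([NH2:2])[O:8][CH:6]1N>>NC(O)[C:5](=[O:8])[CH:6](N)[NH2:2]`, in the other `C=C[C:5]1([NH2:2])[O:8][CH:6]1N>>C=C[C:5](=[O:8])[CH:6](N)[NH2:2]`. C6-O8 breaks, C5-N2 breaks, C6-N2 forms, and the product has a carbonyl group at C5. The varied group, amino(hydroxy)methyl or vinyl, sits directly on C5, an atom that gives up a bond.

What would one make of that without a calculation? The forecaster reasoned that C5 would be left short of electrons while N2 moves away. It reasoned that a vinyl group could spread this positive character and would stay conjugated with the growing carbonyl. The forecaster thought that the saturated group could not conjugate and would give no net help along the path. The vinyl member was expected to have the lower barrier by a small margin.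

Before any energy, the convention: what follows is electronic energy at ωB97M-V/def2-TZVP on geometries from B3LYP-D3(BJ)/def2-SVP in the gas phase wherever nothing else is named, with each barrier counted from the minimum at the reactant end of the path. On which member comes out where, the blind forecast that the vinyl member would have the lower barrier does not hold: the barrier in electronic energy above the minimum at the reactant end of the path at ωB97M-V/def2-TZVP//B3LYP-D3(BJ)/def2-SVP in the gas phase for the vinyl member, 34.2 kcal/mol, is higher than that for the amino(hydroxy)methyl member, 21.1 kcal/mol. As for the size of the difference, the blind forecast of 3.0 kcal/mol for the gap by which the vinyl member would lie below the other, both barriers taken in electronic energy above the minimum at the reactant end of the path at ωB97M-V/def2-TZVP//B3LYP-D3(BJ)/def2-SVP in the gas phase, came out 16.1 kcal/mol too large. Stated from one member to the other, the barrier in electronic energy above the minimum at the reactant end of the path at ωB97M-V/def2-TZVP//B3LYP-D3(BJ)/def2-SVP in the gas phase of the amino(hydroxy)methyl member lies 13.1 kcal/mol below that of the vinyl member.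

What has to be known next is the state of each bond at the saddle point, where the reacting atoms form a ring of four atoms. For that, charges are IAO charges and bond orders are Wiberg bond orders in the IAO basis, at B3LYP-D3(BJ)/def2-SVP. The group stands on C5. The bond to ask about is C5-N2. In the saturated case C5-N2 has covered 23% of the way to its product bond order at the transition state of the amino(hydroxy)methyl member, and C6-O8 is further along than C5-N2 at the transition state of the amino(hydroxy)methyl member. With the unsaturated group C5-N2 has covered 28% of the way to its product bond order at the transition state of the vinyl member, and at the transition state of the vinyl member, C5-N2 is less advanced than C6-O8. How does the ring bond stand against the new one? At the transition state of the amino(hydroxy)methyl member, C6-O8 is further along than C6-N2; likewise at the transition state of the vinyl member, C6-O8 is further along than C6-N2. On the position along the path, the transition state is central in both members. What is left unchanged by the swap? The calculation finds that the two members are about the same in the share of its change in bond order that C6-N2 has made, the share of its change in bond order that C6-O8 has made, the charge on C6 and the charge on N2, all at the transition state. The oxygen is a separate question: the charge on O8 at the transition state of the amino(hydroxy)methyl member, -0.73 e, is more negative than that at the transition state of the vinyl member, -0.70 e. Its neighbour carries a charge of 0.34 e on C5 at the transition state of the amino(hydroxy)methyl member and a charge of 0.36 e on C5 at the transition state of the vinyl member.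

Where does the step end? At the product side, the reaction energy in electronic energy between the minima at the two ends of the path at ωB97M-V/def2-TZVP//B3LYP-D3(BJ)/def2-SVP in the gas phase for the amino(hydroxy)methyl member, -18.1 kcal/mol, is lower than that for the vinyl member, -11.4 kcal/mol. And does the picture hang on the level chosen for the energies? The geometry's own level yields an 18.3 kcal/mol barrier in electronic energy above the minimum at the reactant end of the path at B3LYP-D3(BJ)/def2-SVP in the gas phase for the amino(hydroxy)methyl member. The same treatment yields a 33.9 kcal/mol barrier in electronic energy above the minimum at the reactant end of the path at B3LYP-D3(BJ)/def2-SVP in the gas phase for the vinyl member.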